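Student: How far off was a forecast of this step, made from the structures alone?

Tutor: Let us begin with what the forecaster could see, and what it could not. It saw the structures, the bonds that change, the level and the medium, and it saw no number of the calculation. The step as drawn is `C/[N:5]=[C:3](C)/[CH:6]=[C:2](/Br)[CH3:9]>>C[NH:5]/[C:3](C)=[CH:6]\[C:2](Br)=[CH2:9]`.

Read it atom by atom. C9 is a methyl carbon bonded to C2, and C2 also carries the bromine. C2 is double-bonded to C6, C6 is bonded to C3, and C3 carries a methyl group and is double-bonded to N5. N5 carries a methyl group of its own, and H9 is one of the hydrogens on C9. On the product side the former H9 stands on N5. H9-C9 breaks and H9-N5 forms. C9-C2 rises to a double bond, and so does C6-C3. C2-C6 drops to a single bond, and so does C3-N5.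

The step drawn here, read from left to right, is a [1,5] sigmatropic shift of hydrogen from a methyl group, cis to the imine carbon and facing the lone pair of nitrogen, to the nitrogen of a 1-azadiene, giving a dienamine.

Now follow the forecaster's thinking. The forecaster reasoned that the drawn configuration would already turn the nitrogen lone pair toward the path of the hydrogen. It thought that no prior isomerization would be needed. The forecaster judged that the bromine on C2 would be mainly a spectator. The forecaster argued that the carbon-hydrogen bond of the methyl group would be strong and unpolarized, and that only allylic conjugation would acidify it. It reasoned that the imine nitrogen would accept hydrogen better than a carbon end, and that this should trim the cost somewhat. The forecaster weighed these points and guessed a figure for the barrier. Concerted hydrogen shifts, the forecaster assumed, would keep the hydrogen near the midpoint between its two partners. It expected both partial bonds to be stretched, with the carbon-hydrogen distance slightly longer than the nitrogen-hydrogen distance. The forecaster pictured a broadly central transition state.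

Now we turn to the calculation, and we take the energy of the step to begin with. What follows is electronic energy at ωB97M-V/def2-TZVP on geometries from B3LYP-D3(BJ)/def2-SVP in the gas phase, with each barrier counted from the minimum at the reactant end of the path, wherever nothing else is named.

For the climb from the imine, the calculation gives a 25.7 kcal/mol barrier at ωB97M-V/def2-TZVP//B3LYP-D3(BJ)/def2-SVP in the gas phase, in electronic energy, above the minimum at the reactant end of the path. The blind forecast of 33.0 kcal/mol for the barrier in electronic energy above the minimum at the reactant end of the path at ωB97M-V/def2-TZVP//B3LYP-D3(BJ)/def2-SVP in the gas phase was 7.3 kcal/mol too high.

The other energy of this step is a reaction energy of 1.3 kcal/mol at ωB97M-V/def2-TZVP//B3LYP-D3(BJ)/def2-SVP in the gas phase, in electronic energy, between the minima at the two ends of the path.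

Next we can follow the hydrogen itself. In the reactant H9 stands on C9, with an H9-C9 distance of 1.10 Å at the reactant end of the path. The optimised transition state has an H9-C9 distance of 1.39 Å at the transition state. The forecast of 1.38 Å for H9-C9 was 0.01 Å too short, which counts as a hit.

As for the bond to nitrogen, the same saddle point has an H9-N5 distance of 1.32 Å, and the forecast of 1.32 Å for H9-N5 was exactly right, which counts as a hit. The product has an H9-N5 distance of 1.02 Å at the product end of the path.

That leaves the look of the transition state, and for this we need one more convention. Charges are IAO charges and bond orders are Wiberg bond orders in the IAO basis, at B3LYP-D3(BJ)/def2-SVP.

Begin with the migrating atom: H9 enters with a charge of 0.17 e on H9 at the reactant end of the path and reaches a charge of 0.22 e on H9 at the transition state. Its old partner C9 goes from a charge of -0.41 e on C9 at the reactant end of the path to a charge of -0.47 e on C9 at the transition state. Its new partner N5 goes from a charge of -0.29 e on N5 at the reactant end of the path to a charge of -0.27 e on N5 at the transition state.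

The saddle point has an H9-N5 bond order of 0.44 and an H9-C9 bond order of 0.44. At the carbon end of the chain the calculation has a C9-C2 bond order of 1.32 and a C2-C6 bond order of 1.51. Toward nitrogen stand a C6-C3 bond order of 1.26 and a C3-N5 bond order of 1.54.

H9-N5 has covered 49% of the way to its product bond order, and H9-C9 has covered 53% of the way to its product bond order. On average the two forming and breaking bonds stand at 51% of their change in bond order. Along the path the bonds change in one stage.

The blind forecast that the transition state would be central holds: the transition state is central.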